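`N#C[C:1]1=[C:5](C#N)[C@@H:9]2[CH2:7][CH2:10][C@H:6]1[CH:4]=[C:8]2c1ccccc1Cl`

Cyano groups on C1 and C5, an ortho-chlorophenyl group on C8, one hydrogen each on C4, C6 and C9, two hydrogens each on C7 and C10: that is what sits at the reacting atoms in `N#C[C:1]1=[C:5](C#N)[C@@H:9]2[CH2:7][CH2:10][C@H:6]1[CH:4]=[C:8]2c1ccccc1Cl>>N#C[c:1]1[c:5](C#N)[cH:9][c:8](-c2ccccc2Cl)[cH:4][cH:6]1.[CH2:7]=[CH2:10]`. The step drawn here, read from left to right, is a retro-Diels-Alder loss of an alkene from a bicyclooctadiene to an arene.

The reactant is one bicyclic molecule with two bridgehead carbons, C6 and C9, each bearing one hydrogen. Three two-carbon bridges span them. The bridge of C1 and C5 carries a double bond and both cyano groups, with C1 bonded to C6 and C5 bonded to C9. The bridge of C4 and C8 carries the second double bond, with C4 bonded to C6 and C8 bonded to C9, so the chlorophenyl group stands on the carbon next to C9. The third bridge is saturated: two methylene carbons, C10 on C6 and C7 on C9, joined by a single bond. The six-membered ring to watch is C1, C5, C9, C8, C4, C6, which holds both double bonds.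

Two bonds break, C9-C7 and C6-C10, and these are the two that tie the saturated bridge to the bridgeheads. C10-C7 rises to a double bond, and the two methylene carbons leave as ethene. In the six-membered ring, C9-C5, C9-C8, C1-C6 and C6-C4, drawn single in the reactant, gain double-bond character, while C5-C1 and C4-C8, drawn double, give up double-bond character. No hydrogen changes its carbon, and one molecule becomes two.

New in the product is a benzene ring on those six carbons: cyano groups on the neighbours C1 and C5, the chlorophenyl group on C8 para to C1, and a hydrogen on each of C4, C6 and C9. Neither C6 nor C9 remains a stereocentre.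

In this class one molecule passes through the saddle point; level, geometries and harmonic frequencies: B3LYP-D3(BJ)/def2-SVP; an ideal gas, 298.15 K, 1 atm; barriers count from the reactant at its lowest located minimum. The Gibbs free energy of activation is the electronic barrier plus the changes in zero-point energy and thermal enthalpy, plus the entropy term, which is minus the temperature times the change in entropy. In electronic energy 31.1 kcal/mol, in free energy 27.8 kcal/mol: this reaction's correction comes to -3.3 kcal/mol. One molecule keeps its translation and nearly all its rotation: the entropy term alone comes to -0.8 kcal/mol. Four in five of 113 counted reactions of the class show a correction from -3.4 kcal/mol to -2.7 kcal/mol, median -3.0 kcal/mol; here it lies inside that range. Taking 3.0 kcal/mol off the electronic barrier of each of these reactions gave the one in free energy to within 0.4 kcal/mol in at least four cases in five: the margin to keep. 31.1 kcal/mol less 3.0 kcal/mol leaves 28.1 kcal/mol; computed: 27.8 kcal/mol; the gap, 0.3 kcal/mol, lies inside the margin.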